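`[H]/[N:7]=[C:3](\C)N.C[O:4][CH2:2]C`

Two bonds have to be made, C2-N7 and O4-C3, and one has to be broken, C2-O4, in the reaction `[H]/[N:7]=[C:3](\C)N.C[O:4][CH2:2]C>>C[O:4][C:3](C)(N)[NH:7][CH2:2]C`. In this step, as in every member of its class, a carbon-nitrogen bond forms, a carbon-oxygen bond forms, a carbon-oxygen bond breaks and a carbon-nitrogen double bond becomes a single bond; the members are steps that start from two molecules, all from a public data set and recomputed here. Of a structure only the changing bonds, and which of them have an atom in common, decide on membership; 10 non-hydrogen atoms is the largest member's size. One molecule is acetamidine. Its carbon C3 carries a methyl group and an amino group and is joined by a double bond to N7, which bears one hydrogen. The other molecule is ethyl methyl ether, in which O4 joins a methyl group to the methylene carbon C2 of the ethyl group. The ether is split across the double bond of the amidine, with its ethyl end bonding to N7 and its methoxy end to C3. C3-N7 drops to a single bond. At the saddle point the reacting atoms C2, N7, C3 and O4 form a ring of four atoms. In the product N7 bears the ethyl group, one hydrogen and C3, and C3 bears the methoxy group, the methyl group, the amino group and N7, four different groups on one carbon, drawn with no configuration. Gas phase, electronic energies, barriers from the separated molecules; the geometries come from B3LYP-D3(BJ)/def2-SVP. The barrier of this step: 83.7 kcal/mol at M06-2X/def2-TZVP; 79.7 kcal/mol at ωB97M-V/def2-TZVP; the move, -4.0 kcal/mol. In its class, 70 steps computed alike, the same change comes to -2.6 kcal/mol in the median and to between -3.7 kcal/mol and -1.7 kcal/mol in eight of ten: this step lies under the lower end of that span. The barrier at ωB97M-V/def2-TZVP of a next step computed alike is estimated by its barrier at M06-2X/def2-TZVP with the class's median added, give or take 1.1 kcal/mol: it held in eight of ten or more of these steps. Left as it stands, this step's 83.7 kcal/mol at M06-2X/def2-TZVP lies 4.0 kcal/mol from its barrier at ωB97M-V/def2-TZVP; with the median added the sum reads 81.1 kcal/mol and misses by 1.4 kcal/mol: outside the allowance. This step is itself among the 70 steps counted.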